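How far did a forecast made from the bare structures land from the calculated transition state of this step?

Start with what the forecaster could see: the structures of the two molecules, the bonds that change, the level, the medium and what was asked. It saw no number of the calculation. Let me put the same drawing in front of you: `F[C:8](=[CH2:3])[CH:9]=[O:4].C/[CH:1]=[CH:5]/Sc1ccccc1>>C[C@H:1]1[CH2:3][C:8](F)=[CH:9][O:4][C@@H:5]1Sc1ccccc1`. As drawn, from left to right, this step is a hetero-Diels-Alder reaction of a heterodiene with an alkene. The donor group on the alkene sits under the heterodiene's two inner atoms, and the group on the alkene's other carbon points away from them.

Now read the drawing atom by atom, as you would with a pencil in your hand. In this step, partner A is `[CH2:3]=[C:8](F)[CH:9]=[O:4]`, which bears C3, O4, C8 and C9, and partner B is `C/[CH:1]=[CH:5]/Sc1ccccc1`, which bears C1 and C5. The methyl group stands on C1, the sulfur with its phenyl ring on C5, and the fluorine on C8. C3 joins C1 and O4 joins C5, so a ring of six atoms closes in the product. C3-C1 and O4-C5 are the two new bonds. In the same step C8-C9 rises to a double bond, C3-C8 drops to a single bond, C9-O4 drops to a single bond and C1-C5 drops to a single bond.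

Those are the plain facts of the drawing, and the forecaster's thinking starts from them. The forecaster reasoned that the sulfur on C5 would push electron density onto C1, and that C3 would be the electrophilic end of partner A. It expected C3-C1 to be the first and stronger contact. It argued that the sulfur would support positive character on C5, and that O4-C5 could therefore stay far behind. The forecaster thought that the fluorine on C8 would reinforce this unevenness. It pictured C3-C1 as close to its final length at the saddle point, and it pictured O4-C5 as still long. The forecaster concluded that only one bond would be well advanced, and that the transition state would therefore be early. It reasoned that the donor-acceptor match should be good, and that the lost translational and rotational freedom would already be paid in the complex. From this it guessed a figure for the free-energy barrier above the complex.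

Now to the calculation, one item at a time. Its saddle point has a single imaginary frequency of 377i cm-1, and the path runs in one stage.

Begin with the new carbon-carbon contact. It comes to rest with C3-C1 measuring 1.54 Å at the product end of the path, and the optimised saddle point has C3-C1 measuring 1.86 Å at the transition state. The forecast of 2.05 Å for C3-C1 proved 0.19 Å too long.

On the oxygen side, the path closes with O4-C5 measuring 1.43 Å at the product end of the path, and the same saddle point shows O4-C5 measuring 2.72 Å at the transition state. The forecast of 2.60 Å for O4-C5 proved 0.12 Å too short, which counts as a hit.

How far have the bonds come at that point? Bond orders are Wiberg bond orders in the IAO basis and charges are IAO charges, at B3LYP-D3(BJ)/def2-SVP. The two new bonds appear as C3-C1 with a bond order of 0.59 at the transition state and O4-C5 with a bond order of 0.12. Partner A's framework shows C8-C9 with a bond order of 1.28, C3-C8 with a bond order of 1.30 and C9-O4 with a bond order of 1.56. Partner B's framework shows C1-C5 with a bond order of 1.35. C3-C1 has made 60% of its change in bond order, and O4-C5 has made 13% of its change in bond order. C3-C1 makes up 94% of the stretching of the two forming bonds in the imaginary mode, and O4-C5 makes up 6% of the stretching of the two forming bonds in the imaginary mode. On average the two forming bonds stand at 37% of their change in bond order at the transition state. The blind forecast that the transition state would be early holds: this is an early transition state.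

That leaves the energies. Energies are given in free energy (low modes after Grimme, 1 atm) at ωB97M-V/def2-TZVP//B3LYP-D3(BJ)/def2-SVP in the gas phase and a barrier is counted from the complex of the two partners, unless something else is named. Across the whole step the calculation gives a -16.1 kcal/mol reaction energy at ωB97M-V/def2-TZVP//B3LYP-D3(BJ)/def2-SVP in the gas phase, in free energy (low modes after Grimme, 1 atm), between the minima at the two ends of the path.

The price of reshaping the two partners comes next. The electronic distortion energy of partner B at B3LYP-D3(BJ)/def2-SVP in the gas phase, 16.7 kcal/mol, is smaller than that of partner A, 18.7 kcal/mol.

Finally, the free-energy barrier from the complex, which is the figure your question comes down to. Keeping the structures of the saddle point and of the minima on both sides as B3LYP-D3(BJ)/def2-SVP gave them, the barrier in free energy (low modes after Grimme, 1 atm) above the complex of the two partners in the gas phase is 22.0 kcal/mol at B3LYP-D3(BJ)/def2-SVP, 22.7 kcal/mol at B3LYP-D3(BJ)/6-31G(d), 26.6 kcal/mol at M06-2X/6-31G(d), 27.8 kcal/mol at ωB97X-D/def2-TZVP and 28.7 kcal/mol at ωB97M-V/def2-TZVP. The blind forecast of 22.0 kcal/mol for the barrier in free energy (low modes after Grimme, 1 atm) above the complex of the two partners at ωB97M-V/def2-TZVP//B3LYP-D3(BJ)/def2-SVP in the gas phase proved 6.7 kcal/mol too low.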